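Across `CC(C)(C)[C:2]#[N+:6][N-:8][C:7](C)=[CH2:5]>>CC(C)(C)[C:2]1=[N:6][N:8]=[C:7](C)[CH2:5]1`, one bond has to be made, C2-C5, and none has to break. C2 carries the tert-butyl group and is drawn with a triple bond to the positively charged N6. N6 is joined to the negatively charged N8, and N8 to C7, which carries a methyl group and the methylene end C5. The product as drawn is a five-membered ring with two adjacent nitrogens. The drawing also rearranges bonds along the chain: C2-N6 goes from triple to double, N8-C7 rises to a double bond, and C7-C5 drops to a single bond. N8-N6 is drawn single on both sides. As drawn, from left to right, this step is a 1,5-electrocyclisation of an N-vinyl nitrile imine.

In what comes next, by bond order is meant the Wiberg bond order in the IAO basis, by charge the IAO charge, at B3LYP-D3(BJ)/def2-SVP. Three questions are open at the transition state. How close have C2 and C5 come? How far has each bond of the chain moved? Does charge pass between the two ends of the new bond?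

In the optimised transition state the two ends stand apart, with C2-C5 measuring 2.41 Å at the transition state; the closed ring has C2-C5 measuring 1.51 Å at the product end of the path. The new bond stands at a bond order of 0.32 for C2-C5 at the transition state. C2-C5 stands at 25% of its change in bond order. Within the chain, the same structure has a bond order of 2.07 for C2-N6 and a bond order of 1.53 for C7-C5. The remaining two bonds of the chain show a bond order of 1.32 for N8-C7 and a bond order of 1.32 for N8-N6. This is an early transition state, and the path has a single stage.

For the charge question, the calculation has C2 with a charge of -0.02 e at the reactant end of the path and C2 with a charge of 0.06 e at the transition state. The methylene end shows C5 with a charge of -0.38 e at the reactant end of the path and C5 with a charge of -0.39 e at the transition state.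

How high is the barrier, and where does the step end? For the energies, unless something else is named, barriers are counted from the reactant at its lowest located minimum and given in electronic energy, in the gas phase, at ωB97M-V/def2-TZVP//B3LYP-D3(BJ)/def2-SVP. Reaching the transition state costs a 13.9 kcal/mol barrier in electronic energy above the reactant at its lowest located minimum at ωB97M-V/def2-TZVP//B3LYP-D3(BJ)/def2-SVP in the gas phase. The step ends with a reaction energy of -50.0 kcal/mol in electronic energy between the reactant and the product, each at its lowest located minimum at ωB97M-V/def2-TZVP//B3LYP-D3(BJ)/def2-SVP in the gas phase.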